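Two ring bonds have to break in `C[C@@H](C=O)[c:6]1[n:3][s:2][c:9](=O)[o:4]1>>C[C@@H](C=O)[C:6]#[N+:3][S-:2].O=[C:9]=[O:4]`: C6-O4 and S2-C9. Nothing new has to be joined. What gets made is extra bond order between atoms that are already neighbours: C9-O4 rises to a double bond, and C6-N3, a ring bond on the left, is drawn as a triple bond on the right.

Reading the drawing the way one reads any starting material, the five-membered ring carries its carbonyl on C9 and a side chain on C6, a carbon bearing a methyl group and an aldehyde group. On the right, one molecule is carbon dioxide, made of C9, O4 and the old carbonyl oxygen. The other keeps the side chain on C6, with N3 carrying a formal plus charge and S2, at the end of the chain, a formal minus charge. The step drawn here, read from left to right, is a loss of carbon dioxide from a 1,3,4-oxathiazol-2-one to a nitrile sulfide.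

For anyone planning to make that second molecule this way, the practical questions are plain. How high is the pass between the ring and the two fragments? How much does that figure depend on the level used? And what separates the two sides in energy?

The saddle point and the minima on both sides were optimised at B3LYP-D3(BJ)/def2-SVP, and the other two levels are single-point energies on those same structures. Here, energies are given in electronic energy at B3LYP-D3(BJ)/def2-SVP in the gas phase, unless something else is named, and a barrier is counted from the reactant at its lowest located minimum.

The shifts come ahead of the barriers themselves, one level at a time. In electronic energy in the gas phase, the change from B3LYP-D3(BJ)/def2-SVP to B3LYP/6-31G(d)//B3LYP-D3(BJ)/def2-SVP raises the barrier, counted from the reactant at its lowest located minimum, by 1.2 kcal/mol. Now the second of the single-point levels: in electronic energy in the gas phase, the change from B3LYP-D3(BJ)/def2-SVP to M06-2X/6-311+G(d,p)//B3LYP-D3(BJ)/def2-SVP raises the barrier, counted from the reactant at its lowest located minimum, by 3.5 kcal/mol.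

Next come the barriers, with the geometry's own level at the head of the list and the other two in the same order. With the saddle point and the minima on both sides kept as optimised at B3LYP-D3(BJ)/def2-SVP, the barrier in electronic energy above the reactant at its lowest located minimum in the gas phase comes to 33.4 kcal/mol at B3LYP-D3(BJ)/def2-SVP, 34.6 kcal/mol at B3LYP/6-31G(d) and 36.9 kcal/mol at M06-2X/6-311+G(d,p).

The energy gap between the two sides is a separate question from the pass between them. The calculation starts here from a 16.2 kcal/mol reaction energy in electronic energy between the separate, relaxed molecules of the two sides at B3LYP-D3(BJ)/def2-SVP in the gas phase. The same comparison of the two sides comes out as an 11.9 kcal/mol reaction energy in electronic energy between the separate, relaxed molecules of the two sides at B3LYP/6-31G(d)//B3LYP-D3(BJ)/def2-SVP in the gas phase. Last comes a 16.4 kcal/mol reaction energy in electronic energy between the separate, relaxed molecules of the two sides at M06-2X/6-311+G(d,p)//B3LYP-D3(BJ)/def2-SVP in the gas phase.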